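Start with what is on the page: `CS[C:9](=[S:3])[O:1][C@H:6](C)[CH2:4]CC(=O)C(F)(F)F`. The carbon C9 carries a methylthio group, a double bond to S3 and a single bond to O1. O1 in turn sits on C6, a stereocentre that also bears a methyl group and one hydrogen. Next door stands C4, a methylene carbon holding H4 and a second methylene, and that second methylene leads on to a ketone with a trifluoromethyl group. The ketone and the trifluoromethyl group stay as they are on both sides of the arrow. With labels on the reacting atoms, the step is drawn as `CS[C:9](=[S:3])[O:1][C@H:6](C)[CH2:4]CC(=O)C(F)(F)F>>CS[C:9]([SH:3])=[O:1].C/[CH:6]=[CH:4]/CC(=O)C(F)(F)F`. As drawn, from left to right, this step is a Chugaev elimination.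

Now count what has to change in the drawing. H4 moves from C4 to S3: H4-C4 breaks and H4-S3 forms. C6-O1 breaks as well. C4-C6 rises to a double bond, O1-C9 rises to a double bond and C9-S3 drops to a single bond. The small molecule that leaves is `CS[C:9](=[O:1])[SH:3]`, and the chain ends up as the alkene `C/[CH:6]=[CH:4]/CC(=O)C(F)(F)F`. The transition state holds a ring of six atoms, running H4, S3, C9, O1, C6, C4. The drawing leaves the timing open, and for that I go to the calculation.

Here the level is B3LYP-D3(BJ)/def2-SVP in the gas phase, energies are told in electronic energy and a barrier is measured from the minimum at the reactant end of the path, save where something else is named. The bond orders are of Wiberg's kind, in the IAO basis and the charges are IAO charges.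

The bonds to watch on the way up are C6-O1, H4-C4 and H4-S3. At 51% of the stretch of the path in which the bonds change, the electronic energy at B3LYP-D3(BJ)/def2-SVP in the gas phase is 33.0 kcal/mol above the minimum at the reactant end of the path, with H4-S3 at 1.92 Å (bond order 0.22), H4-C4 at 1.17 Å (0.68), C6-O1 at 2.07 Å (0.35). Where does the transition state lie? The transition state lies at 61% of the stretch of the path in which the bonds change. How far have the three forming and breaking bonds come there? The three forming and breaking bonds have made 47% of their change in bond order at the transition state, on average: by that measure (under 40% early, over 60% late) it is central; where it lies on the way, in per cent of the stretch, is another measure. The climb to that point comes out as a barrier of 33.6 kcal/mol in electronic energy above the minimum at the reactant end of the path at B3LYP-D3(BJ)/def2-SVP in the gas phase. Beside it stands a barrier of 38.1 kcal/mol in electronic energy above the minimum at the reactant end of the path at ωB97M-V/def2-TZVP//B3LYP-D3(BJ)/def2-SVP in the gas phase.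

Do the bonds change together or one after the other? Along the path C6-O1 changes before H4-S3, and along the path C6-O1 changes before H4-C4. Along the path H4-C4 and H4-S3 change together. Bond by bond, C6-O1 reaches half of its change at 44% of the stretch of the path in which the bonds change. At H4, H4-C4 reaches half of its change at 67% of that stretch, and H4-S3 reaches half of its change at 69% of that stretch. Along the path the bonds change in one stage.

Back to the hydrogen: the bond to look at now is H4-S3. At 95% of the stretch of the path in which the bonds change, the electronic energy at B3LYP-D3(BJ)/def2-SVP in the gas phase is 22.4 kcal/mol above the minimum at the reactant end of the path, with H4-S3 at 1.37 Å (bond order 0.87), H4-C4 at 1.88 Å (0.08), C6-O1 at 2.39 Å (0.04). From the point at 95% of that stretch the energy has 12.8 kcal/mol yet to fall to the minimum at the product end of the path. The calculation has a 9.6 kcal/mol reaction energy in electronic energy between the minima at the two ends of the path at B3LYP-D3(BJ)/def2-SVP in the gas phase.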